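The question is how high the barrier of the step `CC[C@@H:3]([CH2:6]CC#N)[N+:2](C)(C)[O-:1]>>CC/[CH:3]=[CH:6]/CC#N.C[N:2](C)[OH:1]` stands, and which numbers that one saddle point can carry.

C3 carries an ethyl group, a hydrogen and the nitrogen N2. N2 bears two methyl groups and the oxygen O1, with a formal positive charge on N2 and a formal negative charge on O1. Next to C3 sits the methylene carbon C6, which holds H6 and a further methylene with the cyano group. As drawn, H6-O1 forms, H6-C6 breaks, C3-N2 breaks, and C6-C3 rises to a double bond.

As drawn, from left to right, this step is a Cope elimination.

The forecaster reasoned that the charge separation of the reactant would be gone in the products. It reasoned that a strong oxygen-hydrogen bond and a new carbon-carbon double bond should stand against the lost carbon-nitrogen and carbon-hydrogen bonds. The forecaster judged that the balance should be clearly though not enormously downhill. The forecaster pictured a tight cyclic transition state that would transfer the hydrogen and stretch the carbon-nitrogen bond at the same time. The forecaster judged that the methyl, ethyl and cyano groups would matter little. The forecaster concluded that the barrier should be that of an unactivated substrate.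

Unless something else is named, barriers are counted from the reactant at its lowest located minimum and given in electronic energy, in the gas phase, at ωB97M-V/def2-TZVP//B3LYP-D3(BJ)/def2-SVP. For this saddle point the calculation yields a 27.2 kcal/mol barrier in electronic energy above the reactant at its lowest located minimum at ωB97M-V/def2-TZVP//B3LYP-D3(BJ)/def2-SVP in the gas phase. The blind forecast of 27.0 kcal/mol for the barrier in electronic energy above the reactant at its lowest located minimum at ωB97M-V/def2-TZVP//B3LYP-D3(BJ)/def2-SVP in the gas phase proved 0.2 kcal/mol too low, which counts as a hit.

Zero-point energy comes first, and the step has a 22.7 kcal/mol barrier in electronic energy with zero-point energy above the reactant at its lowest located minimum at ωB97M-V/def2-TZVP//B3LYP-D3(BJ)/def2-SVP in the gas phase. Enthalpy comes next, as a 23.0 kcal/mol barrier in enthalpy above the reactant at its lowest located minimum at ωB97M-V/def2-TZVP//B3LYP-D3(BJ)/def2-SVP in the gas phase. Free energy then gives a 22.0 kcal/mol barrier in free energy (harmonic, 1 atm) above the reactant at its lowest located minimum at ωB97M-V/def2-TZVP//B3LYP-D3(BJ)/def2-SVP in the gas phase.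

The treatment of low modes after Grimme gives each vibration an entropy between that of a harmonic oscillator and that of a free rotor, the closer to the rotor the softer the vibration, while zero-point energy and enthalpy stay harmonic. That treatment gives a 22.2 kcal/mol barrier in free energy (low modes after Grimme, 1 atm) above the reactant at its lowest located minimum at ωB97M-V/def2-TZVP//B3LYP-D3(BJ)/def2-SVP in the gas phase. The standard state comes last, with a 22.0 kcal/mol barrier in free energy (harmonic, 1 M) above the reactant at its lowest located minimum at ωB97M-V/def2-TZVP//B3LYP-D3(BJ)/def2-SVP in the gas phase. The low-mode treatment in that standard state gives a 22.2 kcal/mol barrier in free energy (low modes after Grimme, 1 M) above the reactant at its lowest located minimum at ωB97M-V/def2-TZVP//B3LYP-D3(BJ)/def2-SVP in the gas phase.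

From where is the barrier counted? The second starting point gives a 27.2 kcal/mol barrier in electronic energy above the minimum at the reactant end of the path at ωB97M-V/def2-TZVP//B3LYP-D3(BJ)/def2-SVP in the gas phase.

What remains is where the step leads. The step has a reaction energy that comes to 2.4 kcal/mol in electronic energy between the minima at the two ends of the path at ωB97M-V/def2-TZVP//B3LYP-D3(BJ)/def2-SVP in the gas phase. It also shows a reaction energy that comes to -0.9 kcal/mol in electronic energy between the minima at the two ends of the path at B3LYP-D3(BJ)/def2-SVP in the gas phase. The calculation adds a reaction energy that comes to 7.7 kcal/mol in electronic energy between the separate, relaxed molecules of the two sides at ωB97M-V/def2-TZVP//B3LYP-D3(BJ)/def2-SVP in the gas phase. The blind forecast of -16.0 kcal/mol for the reaction energy in electronic energy between the separate, relaxed molecules of the two sides at ωB97M-V/def2-TZVP//B3LYP-D3(BJ)/def2-SVP in the gas phase proved 23.7 kcal/mol too low.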